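`C/[N+:4]([O-:6])=[CH:2]/C1CC1.C1[CH:3]=[CH:7]1`

Notes to self on the five atoms where everything happens: C2, N4 and O6 from one molecule, C3 and C7 from the other. At the saddle point these reacting atoms close a ring of five, and the approach is the exo one. The whole step, with labels, is `C/[N+:4]([O-:6])=[CH:2]/C1CC1.C1[CH:3]=[CH:7]1>>C[N:4]1[O:6][C@H:7]2C[C@H:3]2[C@H:2]1C1CC1`.

Reading the structures. The three-atom partner is `C/[N+:4]([O-:6])=[CH:2]/C1CC1`: C2 is doubly bonded to N4, N4 carries the formal positive charge and a methyl group, O6 carries the formal negative charge, and C2 bears a cyclopropyl group. The two-atom partner is `C1[CH:3]=[CH:7]1`, a three-membered ring whose double bond is C3-C7. In the product `C[N:4]1[O:6][C@H:7]2C[C@H:3]2[C@H:2]1C1CC1` both formal charges are gone. C2-C3 forms and O6-C7 forms. C2-N4 drops to a single bond, and C3-C7 drops to a single bond as well. The old three-membered ring stays intact and ends up fused to the new heterocycle along the carbon-carbon edge, while the cyclopropyl group on C2 rides along untouched.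

Bookkeeping on the method: the saddle point and the minima on both sides were optimised at B3LYP-D3(BJ)/def2-SVP, and every other level is a single point on those geometries. Convention for everything below: barriers are counted from the separated molecules; unless something else is named they are given in electronic energy, in the gas phase, at B3LYP-D3(BJ)/def2-SVP.

Questions I want answered. How high is the barrier at the geometry's own level? What do the other four levels make of the same step? How far is each of them from the starting value?

For the geometry's own level the calculation gives a barrier of 3.4 kcal/mol in electronic energy above the separated molecules at B3LYP-D3(BJ)/def2-SVP in the gas phase. Staying with the related name, the next entry is a barrier of 11.4 kcal/mol in electronic energy above the separated molecules at B3LYP/6-31G(d)//B3LYP-D3(BJ)/def2-SVP in the gas phase. Then comes a barrier of 7.8 kcal/mol in electronic energy above the separated molecules at M06-2X/6-311+G(d,p)//B3LYP-D3(BJ)/def2-SVP in the gas phase. After that I have a barrier of 6.9 kcal/mol in electronic energy above the separated molecules at PBE0-D3(BJ)/def2-TZVP//B3LYP-D3(BJ)/def2-SVP in the gas phase. The remaining single point yields a barrier of 8.9 kcal/mol in electronic energy above the separated molecules at ωB97X-D/6-311+G(d,p)//B3LYP-D3(BJ)/def2-SVP in the gas phase.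

Reaction energies, same order of levels. The optimisation level itself has a reaction energy of -54.1 kcal/mol in electronic energy between the separate, relaxed molecules of the two sides at B3LYP-D3(BJ)/def2-SVP in the gas phase. Next in line stands a reaction energy of -48.5 kcal/mol in electronic energy between the separate, relaxed molecules of the two sides at B3LYP/6-31G(d)//B3LYP-D3(BJ)/def2-SVP in the gas phase. The third entry is a reaction energy of -56.9 kcal/mol in electronic energy between the separate, relaxed molecules of the two sides at M06-2X/6-311+G(d,p)//B3LYP-D3(BJ)/def2-SVP in the gas phase. The fourth is a reaction energy of -56.1 kcal/mol in electronic energy between the separate, relaxed molecules of the two sides at PBE0-D3(BJ)/def2-TZVP//B3LYP-D3(BJ)/def2-SVP in the gas phase. The fifth is a reaction energy of -55.7 kcal/mol in electronic energy between the separate, relaxed molecules of the two sides at ωB97X-D/6-311+G(d,p)//B3LYP-D3(BJ)/def2-SVP in the gas phase.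

Now the shifts in the barrier against the geometry's own level, one per line so I can find them again. In electronic energy in the gas phase, the change from B3LYP-D3(BJ)/def2-SVP to B3LYP/6-31G(d)//B3LYP-D3(BJ)/def2-SVP raises the barrier, counted from the separated molecules, by 8.0 kcal/mol. In electronic energy in the gas phase, the change from B3LYP-D3(BJ)/def2-SVP to M06-2X/6-311+G(d,p)//B3LYP-D3(BJ)/def2-SVP raises the barrier, counted from the separated molecules, by 4.4 kcal/mol. In electronic energy in the gas phase, the change from B3LYP-D3(BJ)/def2-SVP to PBE0-D3(BJ)/def2-TZVP//B3LYP-D3(BJ)/def2-SVP raises the barrier, counted from the separated molecules, by 3.5 kcal/mol. In electronic energy in the gas phase, the change from B3LYP-D3(BJ)/def2-SVP to ωB97X-D/6-311+G(d,p)//B3LYP-D3(BJ)/def2-SVP raises the barrier, counted from the separated molecules, by 5.6 kcal/mol.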